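Bonds to make and break, by label, in `CCOC(=O)[C@:6]1([N+:9](=[O:3])[O-:1])CCCC[CH2:2]1>>CCOC(=O)[C:6]1=[CH:2]CCCC1.[N:9](=[O:3])[OH:1]`: H2-O1 on the making side, H2-C2 and C6-N9 on the breaking side.

As drawn, from left to right, this step is a five-centre loss of nitrous acid from a nitroalkane.

The reactant is a saturated six-membered carbon ring. C6 bears no hydrogen: besides its two ring bonds, it carries the ethyl ester group and the nitro group, bonded through N9. The nitro group is drawn with a formal plus charge on N9, a formal minus charge on O1, and a double bond from N9 to O3. C2 is a ring neighbour of C6, a methylene carbon with two hydrogens, one of them H2. H2 passes from C2 to O1, the C6-N9 bond breaks, and N9 leaves the ring carbon with both its oxygens. C2-C6 rises to a double bond. The ring product is a cyclohexene with the ester group on C6 and one hydrogen on C2. The other product is nitrous acid, with the former H2 on O1, and neither N9 nor O1 carries a formal charge in it.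

Barriers are heights above the reactant at its lowest located minimum; the level is B3LYP-D3(BJ)/def2-SVP throughout, and the kind of energy is electronic; the geometries are those optimised in the gas phase, and a solvent model enters by single-point energies on them. This step has a barrier of 41.3 kcal/mol in a conductor-like polarizable continuum model of acetonitrile and one of 41.6 kcal/mol in the SMD (solvation model based on density) continuum model of acetonitrile: the change of model shifts the barrier by +0.3 kcal/mol. Across the 74 steps counted in this class, the shifts centre on a median of +0.4 kcal/mol, with eight of ten inside +0.1 kcal/mol to +0.7 kcal/mol; this step is one of the counted; it lies within that span. For a further step that belongs to this class, add 0.4 kcal/mol to the value in the conductor-like model of acetonitrile, and the result estimates that step's barrier in the SMD model of acetonitrile, in most cases within 0.3 kcal/mol (so far does the span reach from its median); the margin speaks of the shift alone and leaves open whether either model is right; the margin of this class is larger than half of its median shift (0.3 kcal/mol against 0.4 kcal/mol): in eight of ten counted steps the barrier shifts the same way, by +0.1 kcal/mol at one end and +0.7 kcal/mol at the other. On the present step 41.3 kcal/mol plus 0.4 kcal/mol comes out at 41.7 kcal/mol; computed in the SMD model of acetonitrile, the barrier is 41.6 kcal/mol; the gap, 0.1 kcal/mol, lies inside the margin; the barrier in the conductor-like model of acetonitrile, left as it is, lies 0.3 kcal/mol from the value computed in the SMD model of acetonitrile.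

How often such an estimate holds was counted on some computed cases of the class; for further cases it may hold less often.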